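Study notes on a pair of acyl azides. Reading the drawings: `N#Cc1ccc([C:1]2([C:6](=O)[N:7]=[N+:5]=[N-:9])CC2)cc1` and `COC[C:1]1([C:6](=O)[N:7]=[N+:5]=[N-:9])CC1` share one core. C1 is a carbon of a cyclopropane ring and carries the carbonyl carbon C6, and C6 carries the azide through N7. The azide chain runs N7, N5, N9. For the 4-cyanophenyl member the step is `N#Cc1ccc([C:1]2([C:6](=O)[N:7]=[N+:5]=[N-:9])CC2)cc1>>N#Cc1ccc([C:1]2([N:7]=[C:6]=O)CC2)cc1.[N:5]#[N:9]`. C1-N7 forms, C1-C6 breaks and N7-N5 breaks. N5 and N9 leave as dinitrogen, and C6 ends up in an isocyanate.

The one change is the second group on C1: 4-cyanophenyl in one member, methoxymethyl in the other. That group stands directly on the atom that gains C1-N7 and loses C1-C6.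

What would that do to the barrier? The forecaster judged that this group would be the only lever on it. The forecaster reasoned that C1 would carry a partial electron deficiency as its bond to C6 loosened. An aryl ring on C1 should spread that deficiency into its pi system, which should lower the transition state. The para cyano group was expected to weaken this help, but the forecaster thought some of it would remain. A saturated methylene on C1 could offer no such delocalization, and the oxygen of the methoxymethyl group should pull slightly against positive character at C1. The forecaster concluded that the 4-cyanophenyl member would have the somewhat lower barrier, and it expected the cyano group to limit that gap.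

Now the energies: the level is ωB97M-V/def2-TZVP//B3LYP-D3(BJ)/def2-SVP in the gas phase and the energies are given in electronic energy, unless something else is named; a barrier is counted from the reactant at its lowest located minimum. On the direction, the blind forecast that the 4-cyanophenyl member would have the lower barrier holds: the barrier in electronic energy above the reactant at its lowest located minimum at ωB97M-V/def2-TZVP//B3LYP-D3(BJ)/def2-SVP in the gas phase for the 4-cyanophenyl member, 30.4 kcal/mol, is lower than that for the methoxymethyl member, 32.3 kcal/mol. The blind forecast of 1.5 kcal/mol for the gap by which the 4-cyanophenyl member would lie below the other, both barriers taken in electronic energy above the reactant at its lowest located minimum at ωB97M-V/def2-TZVP//B3LYP-D3(BJ)/def2-SVP in the gas phase, came out 0.4 kcal/mol too small, which counts as a hit. For the notes, the barrier in electronic energy above the reactant at its lowest located minimum at ωB97M-V/def2-TZVP//B3LYP-D3(BJ)/def2-SVP in the gas phase of the 4-cyanophenyl member lies 1.9 kcal/mol below that of the methoxymethyl member.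

On to the saddle points. The group sits on C1. The bonds to ask about are the two at that atom, C1-N7 and C1-C6, and then N7-N5. The optimised structures have C1-N7 at 2.17 Å and C1-C6 at 1.58 Å and N7-N5 at 1.78 Å at the transition state of the 4-cyanophenyl member, and C1-N7 at 2.17 Å and C1-C6 at 1.57 Å and N7-N5 at 1.81 Å at the transition state of the methoxymethyl member. For progress along each bond, by bond order is meant the Wiberg bond order in the IAO basis, at B3LYP-D3(BJ)/def2-SVP. The two members are about the same in the C1-N7 distance, the C1-C6 distance, the share of its change in bond order that C1-N7 has made, the share of its change in bond order that C1-C6 has made and the share of its change in bond order that N7-N5 has made, all at the transition state. Then N7-N5 once more: the calculation has N7-N5 measuring 1.78 Å at the transition state of the 4-cyanophenyl member, beside N7-N5 measuring 1.81 Å at the transition state of the methoxymethyl member.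

Bond by bond, N7-N5 is further along than C1-N7 at the transition state of the 4-cyanophenyl member, and N7-N5 is further along than C1-C6 at the transition state of the 4-cyanophenyl member. N7-N5 is further along than C1-N7 at the transition state of the methoxymethyl member, and at the transition state of the methoxymethyl member, N7-N5 is further along than C1-C6. On position along the path, the transition state is early in both members.

Where the step ends: the reaction energy in electronic energy between the separate, relaxed molecules of the two sides at ωB97M-V/def2-TZVP//B3LYP-D3(BJ)/def2-SVP in the gas phase for the 4-cyanophenyl member, -49.6 kcal/mol, is higher than that for the methoxymethyl member, -51.2 kcal/mol. One last comparison for the page: the barrier in electronic energy above the reactant at its lowest located minimum at B3LYP-D3(BJ)/def2-SVP in the gas phase for the 4-cyanophenyl member, 38.3 kcal/mol, is lower than that for the methoxymethyl member, 41.2 kcal/mol.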